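The question: how high is the barrier of `c1ccc(cc1)CNc1nc(N2CCN(CC2)C)c(SC)[c:7]([Cl:4])n1.[n-:5]1cccn1>>c1n[n:5](cc1)-[c:7]1c(c(N2CCN(CC2)C)nc(NCc2ccccc2)n1)SC.[Cl-:4]`, and how long are C7-N5 and C7-Cl4 at the transition state?

The forecaster thought that two ring nitrogens should open C7 to attack by N5. It reasoned that the benzylamino and methylpiperazinyl groups would push electron density into the ring, so the ring should accept negative charge poorly. The forecaster judged the pyrazolide a delocalised anion and a moderate nucleophile. The forecaster assumed that in the gas phase the anion should be bound through weak contacts to the benzylamino hydrogen and other hydrogens of the substrate. It reasoned that reaching C7 would mean giving up that binding, and that this would raise the barrier. The forecaster reasoned that the ring would lose its aromatic character at the saddle point, and that charge spreading onto the ring nitrogens should repay this only in part. It concluded that these costs would make up the barrier. The forecaster expected chloride to be departing at the transition state, with C7-Cl4 clearly stretched. It reasoned that the poor acceptor ring would need substantial bonding to N5 before chloride could leave, so it expected C7-N5 to be short.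

What happens here is an attack by an anionic nucleophile on an aromatic carbon that carries a halogen. Both energies and geometries come from the neural network potential OrbMol v2. The measure is gas-phase free energy (298 K and 1 atm, low modes treated after Grimme), from the complex of the two partners.

The computation finds a barrier of 12.6 kcal/mol. The blind guess of 17.0 kcal/mol for the barrier proved 4.4 kcal/mol too high. For the step as a whole there is a -26.5 kcal/mol reaction energy between the two end minima, where the products stay together as one complex. Just one starting conformer and arrangement of the partners was followed.

Now the two changing bonds. Wiberg bond orders and charges were taken from GFN2-xTB. The saddle point carries a bond order of 0.89 for C7-Cl4 at the saddle point and a bond order of 0.39 for C7-N5. The bond to chlorine appears in the reactant with a C7-Cl4 length of 1.75 Å at the path's reactant end and in the optimised saddle point with C7-Cl4 at 1.79 Å in the transition state. The guess of 2.12 Å for C7-Cl4 was 0.33 Å too long. On the bond to N5, the product has a C7-N5 separation of 1.41 Å at the product end of the path and the saddle point has C7-N5 at 1.98 Å at the saddle. The forecast of 1.90 Å for C7-N5 proved 0.08 Å too short. The potential aims to copy ωB97M-V in def2-TZVPD. The energy of the saddle point was lowered by three tenths of a kcal/mol, to agree with DFT on like steps.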